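`FC(F)[C:5]#[N+:4][N-:3][CH:6]=[CH2:7]`

A difluoromethyl group sits on C5 and a vinyl group sits on N3 in the step `FC(F)[C:5]#[N+:4][N-:3][CH:6]=[CH2:7]>>FC(F)[C:5]1=[N:4][N:3]=[CH:6][CH2:7]1`. The step drawn here, read from left to right, is a 1,5-electrocyclisation of an N-vinyl nitrile imine. The five labelled atoms form an open chain in the reactant `[CH2:7]=[CH:6][N-:3][N+:4]#[C:5]C(F)F`, running C5, N4, N3, C6, C7. C5 carries no hydrogen: its two neighbours are the difluoromethyl carbon and N4, and the link to N4 is a triple bond. N4 bears the formal positive charge and N3 the formal negative charge; a single bond joins these two nitrogens, and neither carries a hydrogen. On its other side N3 is bonded to C6, a carbon with one hydrogen, and C6 is joined by a double bond to C7, the methylene end of the chain. The two ends of the chain, C5 and C7, are unbonded in the reactant. The two fluorine atoms stand on the carbon next to C5, outside the chain of reacting atoms, and the chain has no other substituent. One bond forms in the step: C5-C7 is the new bond, and it closes the chain. C5-N4 is drawn triple on the left of the arrow and double on the right. N3-C6 rises to a double bond, and C6-C7 drops to a single bond. N3-N4 is drawn single on both sides. The product `FC(F)[C:5]1=[N:4][N:3]=[CH:6][CH2:7]1` is an uncharged five-membered ring: C5 now bears the difluoromethyl group, a double bond to N4 and the bond to C7, and C7 is the ring's methylene carbon between C5 and C6. Counted from the reactant at its lowest located minimum: electronic energies, gas phase, geometries from B3LYP-D3(BJ)/def2-SVP throughout. At B3LYP-D3(BJ)/def2-SVP this step's barrier is 16.6 kcal/mol, at ωB97M-V/def2-TZVP 13.1 kcal/mol: a move by -3.5 kcal/mol. The 99 steps of its class computed alike show -3.3 kcal/mol in the median for that change, eight of ten between -4.6 kcal/mol and -2.9 kcal/mol: this step lies inside that span. The barrier at B3LYP-D3(BJ)/def2-SVP with the class's median added came within 1.3 kcal/mol of the barrier at ωB97M-V/def2-TZVP in eight of ten or more of these steps: allow for as much on a next step of the class. For this step the sum is 13.3 kcal/mol and the barrier at ωB97M-V/def2-TZVP 13.1 kcal/mol: 0.2 kcal/mol apart, within the allowance; with nothing added the two barriers lie 3.5 kcal/mol apart; this step is itself among the 99 steps counted.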